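What sits on and next to the reacting atoms of `CO[C:4](=[CH2:9])[O:8][CH2:1][C:5](c1ccoc1)=[CH2:6]>>CO[C:4]([CH2:9][CH2:6][C:5](c1ccoc1)=[CH2:1])=[O:8]`? On the left stands one molecule, with its reacting atoms in an open chain. C4 carries a methoxy group and O8, and it is double-bonded to the methylene end C9. O8 is also bonded to C1, a methylene carbon, and C1 is bonded to C5. C5 carries a furan ring, attached through a ring carbon that is not adjacent to the ring oxygen, and it is double-bonded to the other methylene end, C6.

As drawn, from left to right, this step is a Claisen-type [3,3]-sigmatropic rearrangement of an allyl vinyl or allyl aryl ether, sulfide or amine.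

Which atoms make up the reacting chain? Six of them, in the order C9, C4, O8, C1, C5, C6. The double bonds C9-C4 and C5-C6 stand at its two ends, and the single bond O8-C1 stands in its middle. The methoxy group and the furan ring stand outside this chain, on C4 and on C5.

Which bonds change? The new bond C9-C6 forms between the two methylene ends, and O8-C1 breaks. C4-O8 rises to a double bond, and so does C1-C5. C9-C4 drops to a single bond, and so does C5-C6. At the saddle point the six reacting atoms form a ring with the shape of a chair.

What is new in the product `[CH2:1]=[C:5]([CH2:6][CH2:9][C:4](=[O:8])OC)c1ccoc1`? C4 now bears a double bond to O8 beside its methoxy group, which makes it the carbon of a methyl ester. The new bond C9-C6 makes a bridge of two methylene groups between C4 and C5. C5 still bears the furan ring, and its double bond now runs to the methylene end C1.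

Electronic energies in the gas phase, barriers from the reactant at its lowest located minimum; both levels on geometries from B3LYP-D3(BJ)/def2-SVP. This step's barrier reads 20.9 kcal/mol at B3LYP-D3(BJ)/def2-SVP and 25.1 kcal/mol at ωB97M-V/def2-TZVP, a move by +4.2 kcal/mol. Among the 2,091 steps of its class computed alike the median move is +6.1 kcal/mol; between +4.8 kcal/mol and +7.6 kcal/mol lie eight of ten: this step lies under the lower end of that span. In eight of ten or more of these steps the class's median, added to the barrier at B3LYP-D3(BJ)/def2-SVP, gave the barrier at ωB97M-V/def2-TZVP to within 1.5 kcal/mol: on a next step of the class computed alike allow for that much. This step's own sum, 27.0 kcal/mol, misses its barrier at ωB97M-V/def2-TZVP by 1.9 kcal/mol: more than the allowance.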